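The groups on the reacting atoms can be read straight off the drawing: `C[N+:8](=[CH2:4])[N-:5]C(=O)C(F)(F)F.C/[CH:9]=[CH:7]\CC#N>>C[N:8]1[CH2:4][C@H:7](CC#N)[C@H:9](C)[N:5]1C(=O)C(F)(F)F`. As drawn, from left to right, this step is a 1,3-dipolar cycloaddition of an azomethine imine to an alkene.

The azomethine imine is the left-hand molecule, with C4, N8 and N5 in a chain of three atoms. At one end sits C4, a methylene carbon with two hydrogens and a double bond to N8. In the middle sits N8, which carries a methyl group and the formal positive charge. At the other end sits N5, which carries the formal negative charge and a trifluoroacetyl group: the carbonyl carbon of that group is bonded directly to N5, and the trifluoromethyl group stands on the carbonyl carbon.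

The alkene is the right-hand molecule, an open chain with a cis double bond between C7 and C9. C9 carries a methyl group and one hydrogen. C7 carries one hydrogen and a cyanomethyl group, in which a methylene carbon links C7 to the cyano group.

Two bonds form between the molecules. C4-C7 joins the methylene end of the azomethine imine to the alkene carbon with the cyanomethyl group. N5-C9 joins the acylated nitrogen to the alkene carbon with the methyl group. C4-N8 drops to a single bond, and C7-C9 drops to a single bond. The product carries no formal charge on N5 or N8. Its five-membered ring holds two nitrogens and three carbons. C7 and C9 are stereocentres in the product.

The structures are the gas-phase ones throughout, and a solvent model is laid on them in single-point calculations; as its zero a barrier has the separated molecules; the level is B3LYP-D3(BJ)/def2-SVP throughout, and the kind of energy is electronic. The barrier of this step is 3.1 kcal/mol in the gas phase, 5.1 kcal/mol in a conductor-like polarizable continuum model of toluene, a shift of +2.0 kcal/mol with the change of medium. In the class as counted, 222 steps, eight of ten shifts lie from +0.8 kcal/mol to +2.6 kcal/mol, around a median of +1.6 kcal/mol; this step, itself counted, lies within that span. Should a further step of the class come up, to get the barrier in the conductor-like model of toluene, add 1.6 kcal/mol to the one in the gas phase; the margin that goes with the estimate is 1.0 kcal/mol (so far does the span reach from its median); that margin is on the change of medium alone; more than half of the median shift is margin here (1.0 kcal/mol of 1.6 kcal/mol): the direction carries to a further step, the size much less so. For the step at hand, 3.1 kcal/mol plus 1.6 kcal/mol gives 4.7 kcal/mol; the barrier computed in the conductor-like model of toluene is 5.1 kcal/mol, so that 0.4 kcal/mol lies between the two, inside the margin; had nothing been added, 2.0 kcal/mol would lie between the two.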